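`Br[C:8]#[N+:9][O-:4].[CH2:5]=[O:1]>>Br[C:8]1=[N:9][O:4][CH2:5][O:1]1`

`[CH:8]#[N+:9][O-:4].[CH2:5]=[O:1]>>[CH:8]1=[N:9][O:4][CH2:5][O:1]1`

Each of the two reactions drawn here, read from left to right, is a 1,3-dipolar cycloaddition of a nitrile oxide to a carbonyl group.

What stays the same in the bromo member and the hydrogen member is the carbonyl partner, formaldehyde, with its carbon C5 double-bonded to oxygen O1, and the three-atom chain of the nitrile oxide: carbon C8, triple-bonded to a positively charged nitrogen N9, which carries a negatively charged oxygen O4. In both members two new bonds form, C8-O1 and O4-C5. No bond breaks outright: O1-C5 drops to a single bond, and C8-N9 drops to a double bond. The one group that changes stands on C8: a bromine atom in the bromo member, a hydrogen atom in the hydrogen member. It sits directly on an atom that gains a bond. Each product is a neutral ring of five atoms, C8, N9, O4, C5 and O1, with that group still on C8.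

The zero of both barriers is the separated molecules; the numbers compared are electronic energies in the gas phase; both levels are asked on one set of geometries, optimised at B3LYP-D3(BJ)/def2-SVP; two barriers that lie 1.0 kcal/mol or less apart count as too close to call.

For the bromo member the barrier at B3LYP/def2-SVP is 11.5 kcal/mol, for the hydrogen member it is 14.6 kcal/mol; between the two lies a gap of 3.1 kcal/mol, the bromo member being the lower.

The bromo member's barrier stands at 8.0 kcal/mol and the hydrogen member's at 11.7 kcal/mol at B3LYP-D3(BJ)/def2-SVP, a gap of 3.7 kcal/mol with the bromo member as the lower.

From B3LYP/def2-SVP to B3LYP-D3(BJ)/def2-SVP the bromo member's barrier moves by -3.5 kcal/mol and the hydrogen member's by -2.9 kcal/mol; the gap, the hydrogen member's barrier less the bromo member's, goes from +3.1 kcal/mol to +3.7 kcal/mol: a move of 0.6 kcal/mol.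

With 38 pairs of 39 reactions of this class counted, a gap moves by 0.8 kcal/mol in the median where a barrier moves by 5.0 kcal/mol (sizes alone), and by 1.0 kcal/mol or less in eight pairs of ten; the order that is called at B3LYP/def2-SVP, in 30 pairs, stands at B3LYP-D3(BJ)/def2-SVP in 29, is turned round in none and is too close to call in 1; the count holds this pair too.

For a further pair of this class, the gap at B3LYP-D3(BJ)/def2-SVP is usually found within 1.0 kcal/mol of the gap at B3LYP/def2-SVP; against a gap's 0.8 kcal/mol, a barrier's own median move is 5.0 kcal/mol: twice as much or more; the 1.0 kcal/mol comes from the spread of the gaps' moves and holds nothing of the error of either level.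

This pair's gap moves by 0.6 kcal/mol, within the 1.0 kcal/mol that eight of ten keep; and the order stands: the lower barrier is the bromo member's at B3LYP/def2-SVP and at B3LYP-D3(BJ)/def2-SVP.

How often such an estimate holds was counted on some computed cases of the class; for further cases it may hold less often.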